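I start with what is drawn. The reactant is `C[C:5](=[C:9]=O)[CH:7]=[C:2](C)C`. C5 carries a methyl group and is doubly bonded to C9, the carbon that also holds the oxygen. C7 carries one hydrogen and sits between C5 and C2. C2 carries two methyl groups. The product is `C[C:5]12[C:9](=O)[CH:7]1[C:2]2(C)C`. I compare the two drawings. C7-C9 forms. C5-C2 forms. Nothing is cut. C5-C9 drops to a single bond, and C2-C7 drops to a single bond. The product has two three-membered rings, and both contain C5 and C7. The four reacting carbons make a ring of four atoms at the transition state.

What would one expect from the drawings alone? The forecaster reasoned that two small fused rings should make the product costly in energy. It reasoned that such a step should have a late transition state. On the sequence, the forecaster pictured C9 as the electrophilic carbon that C7 should reach first. It thought that joining the methyl-bearing C5 to the dimethylated C2 would demand the larger twist of the chain, so that bond should come second. The forecaster expected both closures to happen in one stage, with no pause at an intermediate. For the barrier, the forecaster argued that the two small rings, the lost conjugation of the ketene and the bent cumulene should make the activation energy large.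

Now I walk the path. I need conventions before any number. On energies, what follows is electronic energy at B3LYP-D3(BJ)/def2-SVP in the gas phase wherever nothing else is named, with each barrier counted from the minimum at the reactant end of the path. On the bonds, by bond order is meant the Wiberg bond order in the IAO basis, by charge the IAO charge.

I begin at the reactant end of the stretch and look at the two carbon-carbon distances that must close. According to the calculation, at 2% of the stretch of the path in which the bonds change the electronic energy at B3LYP-D3(BJ)/def2-SVP in the gas phase is 27.3 kcal/mol above the minimum at the reactant end of the path, with C5-C2 at 2.39 Å (bond order 0.03), C7-C9 at 2.17 Å (0.13).

Next I go to the top. I watch the same two contacts and ask where each stands when the energy peaks. According to the calculation, at 53% of that stretch the energy is 58.1 kcal/mol, with C5-C2 at 2.18 Å (bond order 0.36), C7-C9 at 1.60 Å (0.73). Where is the saddle? The calculation finds that the transition state lies at 53% of the stretch of the path in which the bonds change.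

Where does that put the transition state on the forecaster's scale? On its position, the blind forecast that the transition state would be late does not hold: judged by how far the bond changes have come, the transition state is central.

Do the two new bonds close as a pair or in turn? I take each bond's midpoint. The calculation finds that C7-C9 is half changed at 40% of the stretch of the path in which the bonds change. It also finds that C5-C2 is half changed at 63% of that stretch. On the sequence, the blind forecast that C7-C9 would change before C5-C2 along the path holds: along the path C7-C9 changes before C5-C2.

Is there any stop between the two closures? On the shape of the path, the forecast that the path would run in one stage holds: the path runs in one stage.

How high is the climb? The calculation gives a 58.1 kcal/mol barrier in electronic energy above the minimum at the reactant end of the path at B3LYP-D3(BJ)/def2-SVP in the gas phase. Beside it the calculation gives a 58.7 kcal/mol barrier in electronic energy above the minimum at the reactant end of the path at ωB97M-V/def2-TZVP//B3LYP-D3(BJ)/def2-SVP in the gas phase. On the height, the blind forecast of 38.0 kcal/mol for the barrier in electronic energy above the minimum at the reactant end of the path at B3LYP-D3(BJ)/def2-SVP in the gas phase came out 20.1 kcal/mol too low.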